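What happens at the reacting atoms when this vinyl-bearing nitrile oxide meets this amino-bearing nitrile, and what barrier does the step have?

Read from the drawing `C=C[C:5]#[N+:1][O-:6].CC(C)N(C)[C:7]#[N:3]>>C=C[c:5]1[n:1][o:6][c:7](N(C)C(C)C)[n:3]1`, a vinyl group sits on C5 of the nitrile oxide, and on C7 of the nitrile sits an amino nitrogen that bears a methyl group and an isopropyl group. The step drawn here, read from left to right, is a 1,3-dipolar cycloaddition of a nitrile oxide to a nitrile.

C5 carries nothing beyond the vinyl group and its triple bond to N1. N1 carries a formal positive charge and is bonded to O6, which carries a formal negative charge, so the reacting end of the nitrile oxide is the unbranched chain of C5, N1 and O6. In the nitrile, C7 is joined by a triple bond to N3, and N3 is a terminal atom with no other substituent. The amino nitrogen has no hydrogen on it, and neither of its alkyl groups takes part in the drawn change. The carbon-carbon double bond of the vinyl group stands in the product as it stands in the reactant.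

Two bonds form, and they join the ends of the chain to the ends of the cyano group: C5-N3 forms between the carbon end of the chain and the cyano nitrogen, and O6-C7 forms between the oxygen end and the cyano carbon. C5-N1 and N3-C7 are triple bonds in the reactants, and neither is triple in the product. N1 stays bonded to O6. New in the product is the ring of C5, N3, C7, O6 and N1, which carries no formal charge: C5 now bears the vinyl group and two ring nitrogens, and C7 bears O6, N3 and the amino group.

Gas phase, electronic energies, barriers from the separated molecules; the geometries come from B3LYP-D3(BJ)/def2-SVP. At M06-2X/def2-TZVP this step's barrier is 13.9 kcal/mol, at ωB97M-V/def2-TZVP 11.1 kcal/mol: a move by -2.8 kcal/mol. That move has a median of -2.9 kcal/mol in its class (32 steps computed alike) and runs from -3.2 kcal/mol to -2.4 kcal/mol in eight of ten: this step lies inside that span. In eight of ten or more of these steps the class's median, added to the barrier at M06-2X/def2-TZVP, gave the barrier at ωB97M-V/def2-TZVP to within 0.5 kcal/mol: on a next step of the class computed alike allow for that much. On this step itself 13.9 kcal/mol with the median added gives 11.0 kcal/mol, 0.1 kcal/mol from the 11.1 kcal/mol at ωB97M-V/def2-TZVP: within that allowance; taken as it is, the barrier at M06-2X/def2-TZVP misses that at ωB97M-V/def2-TZVP by 2.8 kcal/mol; this step is one of the 32 steps counted.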